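Which bonds change in `FC(F)(F)O[C@H:5]1[CH:8]=[CH:4][O:7]1>>FC(F)(F)O/[CH:5]=[CH:8]/[CH:4]=[O:7]`, and what stands on each side of the step? The step drawn here, read from left to right, is a four-electron ring opening of a 2H-oxete. C5 carries the trifluoromethoxy group through that group's oxygen, along with one hydrogen, and it is also bonded to C8 and O7. C8 and C4 each carry one hydrogen and share a double bond, and O7 is bonded to both C4 and C5. The reactant is a four-membered ring of three carbons and one oxygen. The product is an open-chain aldehyde: O7 is its carbonyl oxygen, C4 its carbonyl carbon, and the trifluoromethoxy group and the aldehyde group are drawn trans across the carbon-carbon double bond. O7-C5 breaks. C8-C5 rises to a double bond, and O7-C4 rises to a double bond. C4-C8 drops to a single bond. C5, a stereocentre in the reactant, is a doubly bonded carbon in the product. The comparison is of electronic energies in the gas phase; only the level of the energy changes: the geometries are those of B3LYP-D3(BJ)/def2-SVP; reaction energies are differences between the reactant and the product, each at its lowest located minimum. At B3LYP-D3(BJ)/def2-SVP this step's reaction energy is -28.1 kcal/mol; at ωB97M-V/def2-TZVP it is -23.3 kcal/mol; that is a shift of +4.8 kcal/mol. For this class (319 counted steps), the shift has its median at +4.3 kcal/mol; +2.6 kcal/mol to +5.8 kcal/mol holds eight of ten; this step is among those counted and lies inside that span. As to a further step of the class, add 4.3 kcal/mol to its reaction energy at B3LYP-D3(BJ)/def2-SVP to estimate the one at ωB97M-V/def2-TZVP; the margin is 1.7 kcal/mol (how far the span above reaches from its median); the margin is on the shift between the two levels alone, not on how accurate either level is. Applied to this step, the rule turns -28.1 kcal/mol into -23.8 kcal/mol (plus 4.3 kcal/mol); the calculation at ωB97M-V/def2-TZVP has -23.3 kcal/mol; 0.5 kcal/mol apart, inside the margin.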